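Two small molecules to begin with: `C[C:9]1=[CH:4][C:3](=O)[C@:5]1(C)F` and `C[C:9]1=[CH:4][C:3](=O)[C@:5]1(C)[Si](C)(C)C`. Both are rings of four atoms, each with a ketone group and one double bond between carbons. In the labels used here, the ketone carbon is C3, the ring double bond joins C9 and C4, and C5 closes the ring by its bonds to C3 and C9. C5 also carries a methyl group and one further group: fluorine in the fluoro member, a silicon atom with three methyl groups in the trimethylsilyl member. That one group is the whole difference between the two. What has to be known about them? The starting point is what the reaction does to the bonds, and nothing about energy can be asked until that is clear.

The fluoro member serves as the drawing: `C[C:9]1=[CH:4][C:3](=O)[C@:5]1(C)F>>C/[C:9]([CH:4]=[C:3]=O)=[C:5](\C)F`. Read from left to right, C3-C5 breaks and the ring opens to a chain. No new bond appears between atoms that were apart. The rest is a shift of the double bonds along the same carbons: C3-C4 rises to a double bond, C9-C5 rises to a double bond, and C4-C9 drops to a single bond. C3 keeps its oxygen, and the open product is `C/[C:5](F)=[C:9](\C)[CH:4]=[C:3]=O`. C5 starts with four single bonds and ends with a double bond to C9 and single bonds to its two groups. The same list of changes, with the same labels, holds for all five members.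

Three further members belong beside the two: the chloro member `C[C:9]1=[CH:4][C:3](=O)[C@@:5]1(C)Cl`, the 4-pyridyl member `C[C:9]1=[CH:4][C:3](=O)[C@@:5]1(C)c1ccncc1` and the trifluoromethyl member `C[C:9]1=[CH:4][C:3](=O)[C@:5]1(C)C(F)(F)F`. In each, the group that varies sits on C5, an atom of the bond that breaks, and it stays on C5 through the whole change. Sorting by the atom that the group attaches to C5 gives three sets. The fluoro and chloro members place a halogen there. The 4-pyridyl and trifluoromethyl members place a carbon there: a ring carbon in the one, a carbon bearing three fluorine atoms in the other. The trimethylsilyl member places silicon there. Do members of one set stand side by side in their barriers? Is the atom on C5 the thing to look at at all? Both questions stay open until the numbers are in.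

A careful reader asks next what an energy here means. Here, energies are given in electronic energy at ωB97M-V/def2-TZVP//B3LYP-D3(BJ)/def2-SVP in the gas phase, unless something else is named, and a barrier is counted from the minimum at the reactant end of the path. How wide a spread comes from changing one group on one carbon? The calculation finds a range of 13.7 kcal/mol between the lowest and the highest value of the barrier in electronic energy above the minimum at the reactant end of the path at ωB97M-V/def2-TZVP//B3LYP-D3(BJ)/def2-SVP in the gas phase in the series. A spread is one number, and it places nobody. Where does each member stand? The calculation places the five, in rising order of the barrier in electronic energy above the minimum at the reactant end of the path at ωB97M-V/def2-TZVP//B3LYP-D3(BJ)/def2-SVP in the gas phase: the trimethylsilyl member, 25.0 kcal/mol; the 4-pyridyl member, 28.7 kcal/mol; the trifluoromethyl member, 30.3 kcal/mol; the chloro member, 37.1 kcal/mol; the fluoro member, 38.7 kcal/mol.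

A column of barriers describes, and it explains nothing yet. The useful question is which other quantity changes from member to member along with them, and it is best asked of one quantity at a time. The two ends of the path come up for inspection to start with: how do the ring and the open chain compare in each member? The computed values come, in rising order of the reaction energy in electronic energy between the minima at the two ends of the path at ωB97M-V/def2-TZVP//B3LYP-D3(BJ)/def2-SVP in the gas phase: the fluoro member, 0.6 kcal/mol; the chloro member, 2.3 kcal/mol, and the 4-pyridyl member, 2.4 kcal/mol, about the same; the trimethylsilyl member, 6.2 kcal/mol, and the trifluoromethyl member, 6.5 kcal/mol, about the same. Does the reaction energy go along with the barrier here?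

Among the five members, in seven of the eight pairs that differ in both, the lower barrier in electronic energy above the minimum at the reactant end of the path at ωB97M-V/def2-TZVP//B3LYP-D3(BJ)/def2-SVP in the gas phase goes with the higher reaction energy between the minima at the two ends of the path, in the other one with the lower; in two further pairs the barrier differs though the reaction energy does not.

The next thing to examine is the saddle point itself. The bond to measure there is the one that breaks. How long is C3-C5 at that point in each member? In the optimised structures, in rising order of the length of C3-C5 at the transition state: the fluoro member, 2.11 Å; the 4-pyridyl member, 2.15 Å, and the chloro member, 2.17 Å, and the trimethylsilyl member, 2.17 Å, about the same; the trifluoromethyl member, 2.21 Å. Does this distance go along with the barrier?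

Among the five members, in five of the seven pairs that differ in both, the lower barrier in electronic energy above the minimum at the reactant end of the path at ωB97M-V/def2-TZVP//B3LYP-D3(BJ)/def2-SVP in the gas phase goes with the longer C3-C5 distance at the transition state, in the other two with the shorter: the two do not go one way together; in three further pairs the barrier differs though that distance does not.

Next, the breaking bond itself, judged by something other than a distance. Bond orders are Wiberg bond orders in the IAO basis, at B3LYP-D3(BJ)/def2-SVP. How far has C3-C5 gone by the time each member reaches its saddle point? Take the two members from the opening: C3-C5 has made 59% of its change in bond order at the transition state of the fluoro member, and C3-C5 has made 60% of its change in bond order at the transition state of the trimethylsilyl member. For the three others, C3-C5 has made 62% of its change in bond order at the transition state of the chloro member, C3-C5 has made 62% of its change in bond order at the transition state of the 4-pyridyl member, and C3-C5 has made 65% of its change in bond order at the transition state of the trifluoromethyl member. One last thing has to be known: where on the path does each transition state stand? For the opening pair, the transition state of the fluoro member is central, and the transition state of the trimethylsilyl member is central. Among the others, the transition state of the chloro member is late, the transition state of the 4-pyridyl member is late, and the transition state of the trifluoromethyl member is late.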